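`Fc1ccc([C:8]#[N+:7][CH2-:9])cc1.COB(OC)[C:6]#[CH:4]>>COB(OC)[C:6]1=[CH:4][C:8](c2ccc(F)cc2)=[N:7][CH2:9]1`

`Fc1ccc([C:8]#[N+:7][CH2-:9])cc1.Fc1ccc([C:6]#[CH:4])cc1>>Fc1ccc([C:8]2=[N:7][CH2:9][C:6](c3ccc(F)cc3)=[CH:4]2)cc1`

The pair shown is made of two reactions of a single class: each time, from left to right as drawn, a 1,3-dipolar cycloaddition of a nitrile ylide to an alkyne.

The single change between the two reactions is the group on C6: a dimethoxyboryl group in the dimethoxyboryl member, a 4-fluorophenyl group in the 4-fluorophenyl member. On the left-hand side of each reaction stand two molecules. One is common to both members: a chain in which C8, bearing a 4-fluorophenyl ring, is triply bonded to N7, and N7 is singly bonded to the methylene carbon C9, with a positive formal charge on N7 and a negative one on C9. The other is a terminal alkyne, with hydrogen on C4 and the changed group on C6. On the right-hand side of each reaction stands one molecule, built on a five-membered ring of C4, C6, C9, N7 and C8. This side has two bonds that the left-hand side lacks: C8-C4 and C9-C6. The drawing removes no connection between two atoms. C4-C6 is triple on the left-hand side and double on the right-hand side, the triple bond of the chain appears as a double bond in the ring, and the two formal charges are gone. The changed group sits directly on C6, an atom whose bonds change, on both sides of the reaction: boron is the attached atom in the dimethoxyboryl member, a ring carbon in the 4-fluorophenyl member.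

The same structures, optimised at B3LYP-D3(BJ)/def2-SVP, are used for both kinds of energy, and the harmonic frequencies come from that level; a reaction energy is, for both members, the difference between the separate, relaxed molecules of the two sides, left-hand side subtracted from right-hand side; a difference of 1.0 kcal/mol or less is too close to call; above that, the lower reaction energy is the more negative or less positive one; the level B3LYP-D3(BJ)/def2-SVP and the gas phase are common to the four reaction energies; in the free energies the temperature is 298.15 K and each molecule is an ideal gas at 1 atm; both reactions join two molecules into one; the entropy lost with the free motion of two molecules enters only the free energy, with a plus sign.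

In electronic energy the dimethoxyboryl member shows a reaction energy of -89.2 kcal/mol, the 4-fluorophenyl member one of -94.3 kcal/mol; the 4-fluorophenyl member's reaction energy is the lower of the two, by 5.1 kcal/mol.

For the reaction energy in free energy the calculation returns -70.4 kcal/mol for the dimethoxyboryl member and -75.6 kcal/mol for the 4-fluorophenyl member; the 4-fluorophenyl member's reaction energy is the lower of the two, by 5.2 kcal/mol.

On paper, the 4-fluorophenyl member's reaction forwards and the dimethoxyboryl member's backwards add up to an exchange, whose energy is the 4-fluorophenyl member's reaction energy less the dimethoxyboryl member's.

The dimethoxyboryl member's reaction energy shifts by +18.8 kcal/mol between electronic energy and free energy; the 4-fluorophenyl member's shifts by +18.7 kcal/mol; the difference was -5.1 kcal/mol and becomes -5.2 kcal/mol: a change of 0.1 kcal/mol.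

Within the class (330 counted pairs from 305 reactions), a pair's difference changes by a median of 0.4 kcal/mol, against 19.2 kcal/mol for a reaction energy alone, both as sizes; in eight pairs out of ten the change is 0.8 kcal/mol or less; a lower member is named in electronic energy in 193 pairs; in free energy that member stays lower in 169, gives way in none, and the call is too close in 24; this pair is one of the pairs counted for the class.

Given a further pair from this class, estimate the difference in free energy by the one in electronic energy; eight times out of ten the two lie within 0.8 kcal/mol; the ranking is kept in 169 of 193 ranked pairs; for a single reaction energy the median shift is 19.2 kcal/mol: at least twice a difference's 0.4 kcal/mol; the accuracy of the harmonic treatment is not what these counts test.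

Carried over unchanged, this pair's difference would be off by 0.1 kcal/mol, within the 0.8 kcal/mol allowed; and the 4-fluorophenyl member keeps the lower reaction energy from electronic energy to free energy.

How often such an estimate holds was counted on some computed cases of the class; for further cases it may hold less often.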